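The question is how high the barrier of the step `CO[C@:7]([O-:8])([C:9](C)=[O:2])[CH:6](C)C>>CO[C:7](=[O:8])[C@:9](C)([O-:2])[CH:6](C)C` stands and what its transition state looks like.

The forecaster thought of a shift within an alkoxide, in which the isopropyl carbon C6 would move from the tetrahedral carbon C7 to the neighbouring carbonyl carbon C9. As drawn, from left to right, this step is a 1,2-shift of a carbon group in the alkoxide adduct of an aliphatic 1,2-diketone, the migration step of the benzilic ester rearrangement.

The drawing gives the frame. C7 carries the methoxy group, the alkoxide oxygen O8 and the isopropyl group through C6, and it is joined to C9, which carries a methyl group and the carbonyl oxygen O2. C6-C9 forms and C7-C6 breaks. O8-C7 rises to a double bond, so C7 ends as an ester carbon. C9-O2 drops to a single bond, so O2 ends as an alkoxide oxygen on C9.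

The forecaster reasoned that the collapse of the tetrahedral alkoxide at C7 into the ester would drive the step. The forecaster argued that the negative charge on O8 would push electrons into the breaking C7-C6 bond, and it reasoned that the secondary carbon C6 would bring electron density to C9 as it left C7. The forecaster pictured a bridged three-centre transition state with C6 partly bonded to both C7 and C9. An ester replacing a ketone should make the step strongly exergonic, and that should place the transition state close to the reactant. So the forecaster concluded that the transition state would be early. The C7-C6 bond should then be stretched only moderately, and the new C6-C9 bond should still be the longer of the two. Because bond breaking and bond making would run concerted and no charge would build on carbon, the forecaster expected a low barrier. Branching at C6 should add a little to that barrier in the bridged geometry, and it should also aid the migration electronically.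

What remains is the calculation, beginning with the two bonds that change at the migrating carbon. The breaking bond has C7-C6 at 1.56 Å at the reactant end of the path, then C7-C6 at 2.14 Å at the transition state. The forecast of 1.95 Å for C7-C6 was 0.19 Å too short. On the forming side, the optimised structure has C6-C9 at 2.29 Å. The forecast of 2.15 Å for C6-C9 was 0.14 Å too short, which counts as a hit. C6-C9 at the transition state, 2.29 Å, is longer than C7-C6, 2.14 Å. The path finishes with C6-C9 at 1.59 Å at the product end of the path.

Next comes the height of the step. What follows is free energy (low modes after Grimme, 1 atm) at ωB97M-V/def2-TZVP on geometries from B3LYP-D3(BJ)/ma-def2-SVP (with p functions on hydrogen) in a conductor-like polarizable continuum model of water wherever nothing else is named, with each barrier counted from the minimum at the reactant end of the path; the geometries were optimised in that medium too. For the climb itself the calculation has a barrier in free energy (low modes after Grimme, 1 atm) above the minimum at the reactant end of the path at ωB97M-V/def2-TZVP//B3LYP-D3(BJ)/ma-def2-SVP (with p functions on hydrogen) in a conductor-like polarizable continuum model of water that comes to 22.8 kcal/mol. The blind forecast of 12.0 kcal/mol for the barrier in free energy (low modes after Grimme, 1 atm) above the minimum at the reactant end of the path at ωB97M-V/def2-TZVP//B3LYP-D3(BJ)/ma-def2-SVP (with p functions on hydrogen) in a conductor-like polarizable continuum model of water was 10.8 kcal/mol too low.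

How far have the bonds come at the saddle point? Bond orders are Wiberg bond orders in the IAO basis and charges are IAO charges, at B3LYP-D3(BJ)/ma-def2-SVP (with p functions on hydrogen). The migrating carbon has a bond order of 0.24 for C6-C9 at the transition state beside a bond order of 0.39 for C7-C6. The two carbon-oxygen bonds stand with a bond order of 1.41 for O8-C7 and a bond order of 1.53 for C9-O2. C6-C9 stands at 26% of its change in bond order, and C7-C6 stands at 58% of its change in bond order. On average the two forming and breaking bonds stand at 42% of their change in bond order. C7-C6 is further along than C6-C9 at the transition state. Along the path C7-C6 changes before C6-C9. As for the position of the saddle point on the path, the blind forecast that the transition state would be early does not hold: this is a central transition state.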